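Here is the step you asked about, and your question was how much energy it takes: `Clc1cccc(CNc2ccc([CH:6]=[O:7])nc2)c1.[FeH2:9]<-1<-2(<-[C-]#[O+])<-[NH:8](CC[P:3]2(C)C)CC[P:5]1(C)C>>[FeH+:9]<-1<-2(<-[C-]#[O+])<-[NH:8](CC[P:3]2(C)C)CC[P:5]1(C)C.Clc1cccc(CNc2ccc([CH2:6][O-:7])nc2)c1`. Start at the chlorine on the benzene ring, follow the methylene link and the amine nitrogen to the pyridine ring, and stop at the aldehyde group, where C6 is bonded to a ring carbon beside the ring nitrogen and carries O7. The other molecule centres on Fe9, which carries the hydrides H9a and H9b. In the starting complex Fe9 bears carbon monoxide and an amine pincer with two dimethylphosphino arms. N8 carries H8, the proton to keep in view. The step is the shift of a hydride from a pincer complex of iron to a carbonyl group, as far as the ion pair. In the drawing C6-H9a forms, and Fe9-H9a breaks. OrbMol v2 (a neural network potential) supplied both geometries and energies. At the start the two molecules make up a single complex. The complex was taken as a singlet throughout.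

The forecaster saw the drawing, the kind of step, the method and a note on the starting form, but no number. The forecaster reasoned that H9a shared the iron with another strong donor, the hydride H9b, which weakened Fe9-H9a and left H9a unusually hydridic. It judged that carbon monoxide removed some density, yet the electron-rich phosphino arms and the amine kept the iron basic, and delivery looked easy. It took the aldehyde for a moderate acceptor, with the pyridine ring drawing electrons from C6 and the amino substituent pushing some back. It pictured H8 hydrogen-bonded to O7 throughout, organising the approach and stabilising the charge growing on O7. It judged charge separation costly, but reasoned that an alkoxide held beside the cation by that hydrogen bond and by the attraction between the charges promised a pair only slightly uphill of the start. From a mild climb and an activated hydride it then expected a moderate barrier, with an early to central saddle point and H9a only a little way from the iron.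

Now for what the calculation found, beginning with H9a. Fe9-H9a stands at 1.64 Å at the top of the barrier, and C6-H9a is 1.63 Å at the top of the barrier. On Fe9-H9a at the saddle point the forecaster named 1.66 Å, which is 0.02 Å too long. The guess for C6-H9a at the saddle, 1.66 Å, ended up 0.03 Å too long. Next come the atoms around the amine and the carbonyl. At the top of the barrier O7···H8 reads 1.93 Å, and N8-H8 measures 1.03 Å at the top of the barrier. O7-C6 is 1.25 Å at the top of the barrier. The rest of the iron's shell follows. Fe9-H9b comes to 1.55 Å at the top of the barrier. At the top of the barrier Fe9-P5 stands at 2.19 Å, and at the top of the barrier Fe9-P3 is 2.17 Å. Bond lengths at the start and the end are left out, as too few were checked. H8 stays on N8, and at the end it holds O7 in an ion pair, and its own move was not followed. It is not drawn, but at the end H9a is still held by Fe9 as well. Energies come last. OrbMol v2 imitates ωB97M-V/def2-TZVPD; a small network trained at this level on like steps corrected the electronic energies. Zero-point energy is missing from the electronic energies, and a hydrogen moves in this step. Gas-phase electronic energy is meant, measured from the first minimum. The answer to your question is a barrier that comes to 4.1 kcal/mol. The barrier counts from one arrangement and conformer of the partners, and a lower one may exist. On the barrier the forecaster gave 11.0 kcal/mol, which is 6.9 kcal/mol too high. Counted from the start, the final form is 1.0 kcal/mol lower. For the end minus the start the guess was 5.0 kcal/mol, 6.0 kcal/mol too high. Just this step of the cycle was calculated.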